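`COC(=O)O[C@@H:6]1[CH2:3][N:5](C)[C:1]1=O`

The bonds at stake are C6-C1, C3-N5, C6-C3 and N5-C1, all four of them in `COC(=O)O[C@@H:6]1[CH2:3][N:5](C)[C:1]1=O>>COC(=O)O[CH:6]=[CH2:3].C[N:5]=[C:1]=O`. The step drawn here, read from left to right, is a [2+2] cycloreversion of a beta-lactam to an alkene and an isocyanate.

The reactant is a beta-lactam, built on a four-membered ring of three carbons and one nitrogen. The four ring bonds are the four just named. C1 is the carbonyl carbon of the lactam: it bears a doubly bonded oxygen and is joined to N5 and C6. N5 is the ring nitrogen and carries a methyl group. C3 is a methylene carbon between N5 and C6. C6 bears one hydrogen and a carbonate oxygen, which links it to a methoxycarbonyl group, and it is the one stereocentre as drawn. None of the bonds of the carbonate group changes in this step, and the methyl group on N5 stays in place.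

Two bonds break, C6-C1 and C3-N5, and these two share no atom. No pair of atoms that is unbonded in the reactant becomes bonded; what is made comes from the other two ring bonds, which also share no atom. The ring gives two molecules. One is the alkene, methyl vinyl carbonate: C6-C3 rises to a double bond, C6 now bears the carbonate oxygen and its hydrogen and is no stereocentre, and C3 is a terminal methylene end. The other is methyl isocyanate: N5-C1 rises to a double bond, so that C1 bears two double bonds, one to N5 and one to its oxygen.

In this class one molecule passes through the saddle point; level, geometries and harmonic frequencies: B3LYP-D3(BJ)/def2-SVP, gas phase; both barriers count from the reactant at its lowest located minimum. The energy that vibrations keep at absolute zero, the zero-point energy, differs between starting point and saddle point: that difference is added. A correction of -3.4 kcal/mol leads from 59.9 kcal/mol in electronic energy to 56.5 kcal/mol with zero-point energy. In the 43 reactions counted for this class the median correction is -3.3 kcal/mol, four in five from -3.5 kcal/mol to -2.5 kcal/mol. Taking 3.3 kcal/mol off the electronic barrier of each of these reactions gave the one with zero-point energy to within 0.8 kcal/mol in at least four cases in five: the margin to keep. For this reaction the median correction gives 56.6 kcal/mol, the computed barrier 56.5 kcal/mol: a gap of 0.1 kcal/mol, inside the margin.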